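`CC(C)[C:4]([C:6]1=[C:1]([CH3:2])CCC1)=[O:5]>>CC(C)/[C:4](=[C:6]1\CCC[C:1]1=[CH2:2])[OH:5]`

`N#Cc1ccc([C:4]([C:6]2=[C:1]([CH3:2])CCC2)=[O:5])cc1>>N#Cc1ccc(/[C:4](=[C:6]2\CCC[C:1]2=[CH2:2])[OH:5])cc1`

Taken from left to right as drawn, each of the two reactions is a [1,5] sigmatropic shift of hydrogen from a methyl group, cis to the carbonyl group, to the oxygen of an enone or enal, giving a dienol.

The two reactions differ at one spot: the group on the carbonyl carbon C4, an isopropyl group in the isopropyl member and a 4-cyanophenyl group in the 4-cyanophenyl member.

On the left-hand side of each reaction stands an enone. C4 carries a double bond to O5 and a single bond to C6. C6 is a carbon of a five-membered ring, double-bonded to its ring neighbour C1. C1 carries a methyl group, made up of C2 and its hydrogens, and one of those hydrogens is H2. On the right-hand side stands a dienol: O5 and H2 form a hydroxyl group on C4, and C1 carries a methylene end.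

For both members, the right-hand side has the new bond H2-O5, and H2-C2 is lost. C2-C1 rises to a double bond, and so does C6-C4. C1-C6 drops to a single bond, and so does C4-O5.

The changed group sits directly on C4 on both sides, and C4 is an atom whose bonds change. The isopropyl group is attached through its central carbon. The 4-cyanophenyl group is attached through a ring carbon, and its cyano group stands on the ring carbon opposite that one, further off from the atoms whose bonds change.

Right-hand side less left-hand side, taken between the reactant and the product, each at its lowest located minimum: that is either member's reaction energy; neither the kind of energy nor the medium changes: each number is an electronic reaction energy in the gas phase; two reaction energies within 1.0 kcal/mol of each other are too close to call; otherwise the more negative one is named as the lower; at neither level is a structure relaxed again: reactants and products stand as optimised at B3LYP-D3(BJ)/def2-SVP.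

Taken at M06-2X/def2-TZVP, the reaction energy is 11.4 kcal/mol in the isopropyl member's case and 9.0 kcal/mol in the 4-cyanophenyl member's: the 4-cyanophenyl member is lower in reaction energy by 2.4 kcal/mol.

The isopropyl member's reaction energy at ωB97M-V/def2-TZVP amounts to 13.2 kcal/mol, the 4-cyanophenyl member's to 11.5 kcal/mol, so that the 4-cyanophenyl member lies 1.7 kcal/mol lower.

Run the 4-cyanophenyl member's reaction forwards and the isopropyl member's backwards, on paper: the energy of that exchange is the 4-cyanophenyl member's reaction energy less the isopropyl member's.

As the level changes, the isopropyl member's reaction energy shifts by +1.8 kcal/mol, the 4-cyanophenyl member's by +2.5 kcal/mol; the difference between the two changes by 0.7 kcal/mol, from -2.4 kcal/mol to -1.7 kcal/mol.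

From 120 reactions of this class 148 pairs were formed and counted: a pair's difference changes by a median of 0.2 kcal/mol, against 1.8 kcal/mol for a reaction energy alone, both as sizes; in eight pairs out of ten the change is 0.4 kcal/mol or less; ranking is possible at M06-2X/def2-TZVP for 87 pairs: at ωB97M-V/def2-TZVP the ranking comes out the same in 75, opposite in none, too close to call in 12; this pair is one of the pairs counted for the class.

Looking ahead to the next pair of this class, the difference at ωB97M-V/def2-TZVP can be put equal to the one at M06-2X/def2-TZVP, a rule that is off by 0.4 kcal/mol or less eight times out of ten; the lower member stays the lower in 75 of 87 pairs that can be ranked; a difference changes by 0.2 kcal/mol in the median, a reaction energy on its own shifts by 1.8 kcal/mol: at least twice as much; what is measured is the change of level, not the error of either level.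

For this pair the rule is off by 0.7 kcal/mol, a miss outside the 0.4 kcal/mol that covers eight pairs in ten; the 4-cyanophenyl member stays the lower member, at M06-2X/def2-TZVP and at ωB97M-V/def2-TZVP.

How often such an estimate holds was counted on some computed cases of the class; for further cases it may hold less often.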